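Notes to self on this step. Start at the reactant end of the path, where no bond has begun to change. The reaction as drawn: `COC(OC)[C:5]1=[C:4](OC)[CH2:7][N:1]=[N:9][CH2:8]1>>COC(OC)[C:5]([C:4](OC)=[CH2:7])=[CH2:8].[N:9]#[N:1]`.

As drawn, from left to right, this step is a retro-Diels-Alder loss of dinitrogen from a 3,6-dihydropyridazine to a diene.

The reactant is a single ring of six atoms, and I walk round it by the labels: C5, C4, C7, N1, N9, C8, and back to C5. C5-C4 is the carbon-carbon double bond of the ring and N1-N9 its nitrogen-nitrogen double bond. The other four ring bonds are single: C4-C7, C7-N1, C8-N9 and C8-C5. C7 and C8 are methylene carbons with two hydrogens each, and each of them is bonded to one nitrogen and to one carbon of the double bond.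

Now the groups on the reacting atoms. C4 carries a methoxy group. C5 carries a dimethoxymethyl group, a carbon with one hydrogen and two methoxy groups on it. N1 and N9 carry nothing beyond their ring bonds. The ring is therefore unsymmetrical as drawn: C7 is bonded to the carbon with the methoxy group, C8 to the carbon with the dimethoxymethyl group.

At the other end of the path stand two molecules. One is dinitrogen, `[N:9]#[N:1]`, made of N1 and N9 alone. The other is the diene `[CH2:7]=[C:4](OC)[C:5](=[CH2:8])C(OC)OC`, an open chain of four carbons in the order C7, C4, C5, C8. The diene keeps every carbon, hydrogen and oxygen of the reactant; the only atoms that leave are N1 and N9.

Bond by bond, then. C8-N9 breaks. C7-N1 breaks. Those are the two bonds lost, and every other change is one of order between atoms already bonded. C8-C5 rises to a double bond. C4-C7 rises to a double bond. C5-C4 drops to a single bond. N1-N9, a double bond in the ring, is a triple bond in dinitrogen. The methoxy group stays on C4 and the dimethoxymethyl group stays on C5, so in the diene these two groups stand on the inner carbons of the chain, and C7 and C8 are its methylene ends.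

At B3LYP-D3(BJ)/def2-SVP in the gas phase: electronic energies, counted from the minimum at the reactant end of the path; a bond's progress is the share made of its change in Wiberg bond order between the path's two ends.

This step's barrier is 9.3 kcal/mol and its reaction energy -36.0 kcal/mol.

The saddle point has C8-N9 at 1.74 Å (bond order 0.65) and C7-N1 at 1.91 Å (bond order 0.56).

At the saddle point the two breaking bonds have come 37% of their way on the mean; its class, 274 steps computed alike, has a median of 38%, with eight of ten from 35% to 41%: this step lies inside that span.

Of these steps the half with a reaction energy of -31.5 kcal/mol or under has its saddle points at a median of 38%, the other half at 39%: within a point of each other: in this class the two halves do not part; this step is of the more downhill half.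

The 87 classes computed alike, cut in three by their median reaction energies: in the most downhill third (-107.9 kcal/mol to -31.5 kcal/mol) the classes' saddle points lie at a median of 27%, in the middle third at 39%, in the third at the uphill end (-9.5 kcal/mol to +39.7 kcal/mol) at 51%; this step's class, at -31.5 kcal/mol, is of the first third; for related steps textbooks know this direction, the more downhill the earlier the saddle point, as the Hammond postulate.

Eight of ten or more of the steps of this step's class keep within 3 points of its median; allow for as much on a next step of the class. B3LYP-D3(BJ)/def2-SVP puts this step's reaction energy too high: on the same geometries ωB97M-V/def2-TZVP gives -41.2 kcal/mol. At ωB97M-V/def2-TZVP the median reaction energy for this step's class would be about -36 kcal/mol in place of -31.5 kcal/mol.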